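What would a chemist think on seeing a hydrogen molecule set against `[H]/N=C(\C)C12CC1C2`? The forecaster reasoned that six reacting atoms would close a cycle and that the hydrogen molecule would be added in one cyclic transfer. It reasoned that stretching the bond of the hydrogen molecule should be costly, since the new bonds to nitrogen and carbon could compensate only afterwards. The forecaster argued that the central bond of the bicyclic substrate should be weak, so that the carbon end of the transfer should be eased and the barrier kept down. The forecaster thought that the saddle point would be central. It expected the bond between the two hydrogens to be stretched only in part there, and it expected the bond from nitrogen to hydrogen to be still long.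

What can be read off the drawings alone? The whole change is `[H]/[N:2]=[C:5](\C)[C:1]12C[CH:4]1C2.[H][H]>>C[C:5]([NH2:2])=[C:1]1C[CH2:4]C1`, leading to `C[C:5]([NH2:2])=[C:1]1C[CH2:4]C1`. C4-Ha forms and N2-Hb forms. Hb-Ha breaks and C4-C1 breaks. The names need fixing as well: partner A is `[H][H]`, which bears Hb and Ha, and partner B is `[H]/[N:2]=[C:5](\C)[C:1]12C[CH:4]1C2`, which bears C1, N2, C4 and C5. The reacting atoms form a ring of six atoms at the transition state.

Is the stationary point a proper saddle, and what moves in it? The optimised structure has a single imaginary frequency of 1385i cm-1. Within that motion, of the stretching of the four forming and breaking bonds in the imaginary mode, Hb-Ha makes up 36%, and of the stretching of the four forming and breaking bonds in the imaginary mode, C4-C1 makes up 1%.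

How long is the bond from nitrogen to hydrogen at that point? The geometry shows N2-Hb measuring 1.45 Å at the transition state, against N2-Hb measuring 1.02 Å at the product end of the path. On this distance, the blind forecast of 1.35 Å for N2-Hb at the transition state is 0.10 Å shorter than the calculated value and counts as a hit.

What of the hydrogen molecule itself? It starts with Hb-Ha measuring 0.77 Å at the reactant end of the path and reaches Hb-Ha measuring 0.96 Å at the transition state. The forecast of 1.05 Å for Hb-Ha is 0.09 Å longer than the calculated value and counts as a hit.

The two bonds at C4 remain to be asked about. The structure has C4-Ha measuring 1.63 Å and C4-C1 measuring 1.76 Å.

Lengths do not say how much bonding is present, and a second scale is needed. To define it, the bond orders are of Wiberg's kind, in the IAO basis and the charges are IAO charges, at B3LYP-D3(BJ)/def2-SVP. On that scale, the bond order of C4-Ha at the transition state, 0.36, and that of N2-Hb, 0.38, are about the same, while the bond order of Hb-Ha at the transition state, 0.52, is larger than that of C4-C1, 0.44. The two bonds of the carbon-nitrogen backbone can be asked about too: the analysis assigns C5-N2 with a bond order of 1.46 at the transition state and C1-C5 with a bond order of 1.35. How far has the whole set come? By the bond orders, on average the four forming and breaking bonds stand at 43% of their change in bond order, and the structure carries a synchronicity of 0.93 at the transition state. As to where the saddle point lies, the blind forecast that the transition state would be central holds: the saddle point is central.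

Does charge pass between the molecules? The analysis leaves a net charge of 0.01 e on partner A at the transition state.

Now the cost, which needs a convention: the level is ωB97M-V/def2-TZVP//B3LYP-D3(BJ)/def2-SVP in the gas phase and the energies are given in electronic energy, unless something else is named; a barrier is counted from the separated molecules. Which molecule pays for reaching the saddle geometry? In the decomposition, the electronic distortion energy of partner A at B3LYP-D3(BJ)/def2-SVP in the gas phase, 10.9 kcal/mol, is smaller than that of partner B, 41.8 kcal/mol. The balance is that the 10.9 kcal/mol of electronic energy to distort partner A, the 41.8 kcal/mol of electronic energy to distort partner B and the electronic interaction energy of -7.3 kcal/mol between them add up to the barrier of 45.4 kcal/mol in electronic energy above the separated molecules at B3LYP-D3(BJ)/def2-SVP in the gas phase.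

How high is the barrier with the larger basis? One functional yields a barrier in electronic energy above the separated molecules at M06-2X/def2-TZVP//B3LYP-D3(BJ)/def2-SVP in the gas phase that comes to 56.4 kcal/mol. The reference calculation arrives at a barrier in electronic energy above the separated molecules at ωB97M-V/def2-TZVP//B3LYP-D3(BJ)/def2-SVP in the gas phase that comes to 53.6 kcal/mol. Set against this height, the blind forecast of 32.0 kcal/mol for the barrier in electronic energy above the separated molecules at ωB97M-V/def2-TZVP//B3LYP-D3(BJ)/def2-SVP in the gas phase lies 21.6 kcal/mol under the calculated value.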